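The step as drawn: `c1(O)c(c(=N\c2c3[n:9]cccc3cc(c2)OC)/c1=N/[C@@H](C)C(C)(C)C)O.C[CH2:6][Br:3]>>c12ccc[n+:9](c2c(/N=c2\c(c(O)\c2=N/[C@@H](C)C(C)(C)C)O)cc(OC)c1)[CH2:6]C.[Br-:3]`. In the substrate, N9 is a ring nitrogen bonded to two ring carbons, and it bears no hydrogen. The ring-fusion carbon beside N9 has a neighbour bearing an exocyclic nitrogen. That nitrogen is double-bonded to a four-membered ring, which carries two hydroxyl groups. In the bromoethane, C6 is a methylene carbon bearing a methyl group and Br3.

Which bonds have to change? N9-C6 forms and C6-Br3 breaks. In the product, N9 carries a formal positive charge and Br3 is a bromide anion. In kind, the step is a substitution of halide by a pyridine-type nitrogen.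

How far apart are N9 and C6 at the transition state, and how long is C6-Br3 there? The bromoethane side of the calculation shows C6-Br3 measuring 1.98 Å at the reactant end. The optimised saddle point shows lengths of 2.16 Å for N9-C6 and 2.55 Å for C6-Br3 at the saddle point. The new bond comes out with N9-C6 of length 1.49 Å at the end of the path.

Then the electrons. Here the charges and the Wiberg bond orders are from GFN2-xTB. What bonding do the two changing bonds show at the transition state? The calculation shows an N9-C6 bond order of 0.28 at the saddle point and a C6-Br3 bond order of 0.53.

Which partner gives electrons? The substrate has given up charge at the transition state, and the bromoethane has taken up charge at the saddle point.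

How large is the barrier? Gas-phase free energy (low modes after Grimme, 1 atm and 298 K) is meant, measured from the separated molecules, except where stated. The source of the geometries and energies is OrbMol v2, a neural network potential. In the calculation, this step has a barrier that comes to 27.5 kcal/mol. The barrier is that of one initial conformer. The potential imitates ωB97M-V with def2-TZVPD.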